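The bonds to be made in `Fc1cccc([N:6]=[N+:8]=[N-:9])c1.C[C:1]#[C:4]C(F)(F)F>>C[c:1]1[n:6](-c2cccc(F)c2)[n:8][n:9][c:4]1C(F)(F)F` are N6-C1 and N9-C4, and the drawing shows none that comes apart. The step drawn here, read from left to right, is a 1,3-dipolar cycloaddition of an azide to an alkyne. Partner A is `[N-:9]=[N+:8]=[N:6]c1cccc(F)c1`, which bears N6, N8 and N9, and partner B is `C[C:1]#[C:4]C(F)(F)F`, which bears C1 and C4.

Now the surroundings of the reacting atoms. N6 carries the fluorophenyl ring, N9 is the terminal nitrogen of the azide chain, and N8 stands between them. On the alkyne, C1 carries the methyl group and C4 the trifluoromethyl group. So N6 meets the carbon with the methyl group, and N9 meets the carbon with the trifluoromethyl group. The drawn product holds a five-membered ring with the fluorophenyl ring on one of its nitrogens.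

That leaves several questions open. How close do the reacting ends come at the saddle point? Has one new bond run further than the other? What is the state of N8-N9 and C1-C4 there? Does charge pass between the partners? And what does the passage cost?

The saddle point has 2.27 Å for N6-C1 and 2.11 Å for N9-C4 at the transition state. For comparison, the new ring has an N6-C1 distance of 1.37 Å at the product end of the path and an N9-C4 distance of 1.36 Å.

By bond order is meant the Wiberg bond order in the IAO basis, by charge the IAO charge, at B3LYP-D3(BJ)/def2-SVP. In these terms the saddle point carries N6-C1 with a bond order of 0.24 at the transition state and N9-C4 with a bond order of 0.31. N6-C1 has covered 20% of the way to its product bond order, and N9-C4 has covered 24% of the way to its product bond order.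

Which of the two has come further? N9-C4 and N6-C1 are about equally far along at the transition state.

And where does this point lie between the two ends? The two forming bonds have made 22% of their change in bond order on average at the transition state, and this is an early transition state. Along the way, the path has a single stage.

The partners' own bonds at the saddle point are N8-N9 with a bond order of 2.14 at the transition state and C1-C4 with a bond order of 2.45.

Does either partner hand charge to the other by then? The calculation finds a net charge of 0.00 e on partner A at the transition state and a net charge of 0.00 e on partner B at the transition state.

How do the frontier orbitals pair up across the two molecules? The two pairings give a gap of 6.7 eV from the HOMO of partner A to the LUMO of partner B at B3LYP-D3(BJ)/def2-SVP and a gap of 6.9 eV from the HOMO of partner B to the LUMO of partner A at B3LYP-D3(BJ)/def2-SVP.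

What remains is the cost. Unless something else is named, barriers are counted from the separated molecules and given in free energy (low modes after Grimme, 1 atm), in the gas phase, at ωB97M-V/def2-TZVP//B3LYP-D3(BJ)/def2-SVP. The climb to the saddle point comes out as a 32.7 kcal/mol barrier at ωB97M-V/def2-TZVP//B3LYP-D3(BJ)/def2-SVP in the gas phase, in free energy (low modes after Grimme, 1 atm), above the separated molecules.

Where does the step end? The calculation places the end of the step at a -53.9 kcal/mol reaction energy at ωB97M-V/def2-TZVP//B3LYP-D3(BJ)/def2-SVP in the gas phase, in free energy (low modes after Grimme, 1 atm), between the separate, relaxed molecules of the two sides.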